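I start from the drawing: `C[C:7](=[S:3])[O:1][c:6]1ccc(F)cc1>>C[C:7]([S:3][c:6]1ccc(F)cc1)=[O:1]`. C7 carries a methyl group, a double bond to S3 and a single bond to O1. O1 carries the aryl ring through C6. The fluorine sits on the ring carbon opposite C6. Nothing else is attached to the reacting atoms.

Now I read the changes. C6-S3 forms and C6-O1 breaks. O1-C7 rises to a double bond and C7-S3 drops to a single bond. The ring moves across from oxygen to sulfur, and the methyl group stays on C7.

The step drawn here, read from left to right, is a 1,3 shift of an aryl group from oxygen to sulfur in O-aryl thiono compounds.

One saddle point lies between these two structures. That leaves me with three questions. How high is it? Does its height change with the kind of energy I quote? From which point do I start the count?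

I need an energy now. I fix my convention: unless the sentence names something else, read every energy as electronic energy at ωB97M-V/def2-TZVP on geometries from B3LYP-D3(BJ)/def2-SVP in the gas phase and every barrier as measured from the reactant at its lowest located minimum. The calculation finds a 45.1 kcal/mol barrier in electronic energy above the reactant at its lowest located minimum at ωB97M-V/def2-TZVP//B3LYP-D3(BJ)/def2-SVP in the gas phase.

I go on to the next kind of energy. For this one I write down a 43.4 kcal/mol barrier in electronic energy with zero-point energy above the reactant at its lowest located minimum at ωB97M-V/def2-TZVP//B3LYP-D3(BJ)/def2-SVP in the gas phase.

I take one more step along the series. Here I note a 43.3 kcal/mol barrier in enthalpy above the reactant at its lowest located minimum at ωB97M-V/def2-TZVP//B3LYP-D3(BJ)/def2-SVP in the gas phase.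

I move on again, with the harmonic treatment at the start. The step carries a 43.7 kcal/mol barrier in free energy (harmonic, 1 atm) above the reactant at its lowest located minimum at ωB97M-V/def2-TZVP//B3LYP-D3(BJ)/def2-SVP in the gas phase.

I switch to the Grimme treatment of the low modes. Now I have a 43.5 kcal/mol barrier in free energy (low modes after Grimme, 1 atm) above the reactant at its lowest located minimum at ωB97M-V/def2-TZVP//B3LYP-D3(BJ)/def2-SVP in the gas phase.

The standard state is the last setting to change. The standard state of a free energy for a dissolved species is the reference concentration at which that species is taken to stand. With that reference, the harmonic treatment carries a 43.7 kcal/mol barrier in free energy (harmonic, 1 M) above the reactant at its lowest located minimum at ωB97M-V/def2-TZVP//B3LYP-D3(BJ)/def2-SVP in the gas phase. The Grimme treatment carries a 43.5 kcal/mol barrier in free energy (low modes after Grimme, 1 M) above the reactant at its lowest located minimum at ωB97M-V/def2-TZVP//B3LYP-D3(BJ)/def2-SVP in the gas phase.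

That settles the kinds of energy, so I turn to the starting point. One molecule reacts here, so the count involves one species and no pair of partners. So far I have counted from the reactant at its lowest located minimum. The minimum at the reactant end of the path is a starting point of its own. Counting from that minimum, I write a 45.1 kcal/mol barrier in electronic energy above the minimum at the reactant end of the path at ωB97M-V/def2-TZVP//B3LYP-D3(BJ)/def2-SVP in the gas phase.

Where does the step lead? I look at the thioester side of the arrow, with the aryl group on S3. The step has a reaction energy that comes to -11.5 kcal/mol in electronic energy between the minima at the two ends of the path at B3LYP-D3(BJ)/def2-SVP in the gas phase. It also has a reaction energy that comes to -12.6 kcal/mol in electronic energy between the minima at the two ends of the path at ωB97M-V/def2-TZVP//B3LYP-D3(BJ)/def2-SVP in the gas phase.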